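Faced with `C/[N:6]=[CH:2]/O.C=[CH:1][O:7]C>>C=[CH:1][N:6](C)[C@H:2](O)[O:7]C`, the forecaster thought of a four-centre exchange.

The drawing settles which atoms trade places. C1-O7 breaks. C1-N6 forms. O7-C2 forms. C2-N6 drops to a single bond. So two bonds form and one breaks, while the vinyl group stays in place on both sides of the arrow, with nitrogen on C1 where oxygen stood. N6 carries a methyl group throughout, and so does O7. C2 keeps its hydroxy group and its hydrogen, and it picks up the methoxy group as a third substituent of a tetrahedral carbon. Partner A is `C=[CH:1][O:7]C`, which bears C1 and O7, and partner B is `C/[N:6]=[CH:2]/O`, which bears C2 and N6.

How hard should such an exchange be? The forecaster reasoned that breaking C1-O7 would be the costly part. It reasoned that the oxygen lone pair would be conjugated with the vinyl group and would leave that bond short and strong. The nitrogen was thought to help by attacking C1 in the same motion. The forecaster expected C2 to accept the oxygen, though the hydroxy group should make it a weaker acceptor than a plain imine carbon. It argued that the geometry of a four-centre cycle would force poor orbital overlap. From all this the forecaster inferred a figure for the barrier.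

Where on the path should the saddle point lie? The forecaster judged that the product would not be much more stable than the reactants. It concluded that the transition state would be balanced and central. The forecaster pictured C1, O7, C2 and N6 in a ring of four atoms. The two carbon-oxygen bonds were thought to be of like length at that point, with the breaking one slightly shorter.

Now to the optimised structures, and to the lengths of the bonds in question. Start with the bond that breaks. The calculation has C1-O7 measuring 1.35 Å at the reactant end of the path and C1-O7 measuring 1.60 Å at the transition state. The forecast of 1.95 Å for C1-O7 came out 0.35 Å too long.

The new carbon-oxygen bond is the second length to look at. The saddle point shows O7-C2 measuring 1.75 Å. For this bond, the forecast of 2.05 Å for O7-C2 came out 0.30 Å too long.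

One length remains, the bond from nitrogen to C1. The computed saddle point has C1-N6 measuring 1.82 Å, set against C1-N6 measuring 1.40 Å at the product end of the path.

What of the bonding itself? The charges are IAO charges and the bond orders are of Wiberg's kind, in the IAO basis, at B3LYP-D3(BJ)/def2-SVP. The saddle point carries a C1-N6 bond order of 0.53 at the transition state, an O7-C2 bond order of 0.48 and a C1-O7 bond order of 0.67. The old imine link stands beside them with a C2-N6 bond order of 1.24. Put as progress, C1-N6 has covered 48% of the way to its product bond order, and O7-C2 has covered 50% of the way to its product bond order. For the bond that breaks, C1-O7 has covered 38% of the way to its product bond order. O7-C2 and C1-N6 are about equally far along at the transition state. On average the three forming and breaking bonds stand at 45% of their change in bond order at the transition state, and the structure has a synchronicity of 0.92 at the transition state. Along the whole path, the path runs in one stage. On the place of the saddle point, the blind forecast that the transition state would be central holds: the saddle point is central.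

Which way does charge pass between the two molecules? Partner A has taken up 0.08 e of charge at the transition state, and partner B has given up 0.08 e of charge at the transition state. Atom by atom, C2 pairs a charge of 0.22 e on C2 at the reactant end of the path with a charge of 0.34 e on C2 at the transition state. N6 pairs a charge of -0.34 e on N6 at the reactant end of the path with a charge of -0.38 e on N6 at the transition state. Across the frontier orbitals of the pair, the gap from the HOMO of partner A to the LUMO of partner B at B3LYP-D3(BJ)/def2-SVP, 6.9 eV, is smaller than the gap from the HOMO of partner B to the LUMO of partner A at B3LYP-D3(BJ)/def2-SVP, 8.1 eV.

What remains is the price of the whole exchange, and the energies come in here. The level is ωB97M-V/def2-TZVP//B3LYP-D3(BJ)/def2-SVP in the gas phase and the energies are given in electronic energy, unless something else is named; a barrier is counted from the complex of the two partners. Between the two ends of the path the calculation places a -6.8 kcal/mol reaction energy in electronic energy between the minima at the two ends of the path at ωB97M-V/def2-TZVP//B3LYP-D3(BJ)/def2-SVP in the gas phase. Bending each molecule into its saddle-point shape has a price of its own, and the electronic distortion energy of partner B at B3LYP-D3(BJ)/def2-SVP in the gas phase, 19.0 kcal/mol, is smaller than that of partner A, 41.0 kcal/mol. Once distorted, the partners show an electronic interaction energy of 3.5 kcal/mol between the two distorted partners at the transition state at B3LYP-D3(BJ)/def2-SVP in the gas phase.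

That leaves the height of the saddle point itself. On the geometries optimised at B3LYP-D3(BJ)/def2-SVP, the saddle point's and those of the minima on both sides, the barrier in electronic energy above the complex of the two partners in the gas phase comes to 68.5 kcal/mol at B3LYP-D3(BJ)/def2-SVP, 71.9 kcal/mol at M06-2X/def2-TZVP and 70.0 kcal/mol at ωB97M-V/def2-TZVP. The blind forecast of 43.0 kcal/mol for the barrier in electronic energy above the complex of the two partners at ωB97M-V/def2-TZVP//B3LYP-D3(BJ)/def2-SVP in the gas phase came out 27.0 kcal/mol too low.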